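`[c:9]1(-[c:10]2[cH:5]ccc[c:3]2[CH3:1])[c:7](n(-c2c(cc(cc2Cl)C(F)(F)F)Cl)n[c:6]1[S:8]C)[NH2:4]`

Start with the bond C9-C10, which joins a five-membered ring to a six-membered ring. Here is the molecule: `[c:9]1(-[c:10]2[cH:5]ccc[c:3]2[CH3:1])[c:7](n(-c2c(cc(cc2Cl)C(F)(F)F)Cl)n[c:6]1[S:8]C)[NH2:4]` The energies and structures were taken from OrbMol v2 (a neural network potential). Now read the motion off the drawing. The motion is a biaryl-type turn through the plane. What sits beside the bond? Next to the axis, C6 bears a sulfur substituent, C7 bears an amino group, C3 bears a methyl group and C5 bears a hydrogen. Which atoms meet on the way through? Going through the plane brings C6 past C5 and C7 past C3.

The forecaster began with the resting shape and reasoned that the rings sat nearly perpendicular, tipped a little by some conjugation and by a weak contact between the amino hydrogen H4 and the face of the ring. The forecaster judged this flat passage the easier of the two, for the methyl met the small amino group while the bulky sulfur met only H5. Both contacts still looked severe, with H1 of the methyl pressing on the amino nitrogen and H4, and the sulfur sitting tight against H5. Relief seemed available, though: the wider exterior angles of the five-membered ring splayed its substituents away from the partner ring, the amino group could pyramidalise and turn aside, the methyl could rotate, and the methylthio group could swing its own methyl away. The forecaster also supposed that the bonds would bend in plane and that the transition state would stay somewhat twisted. In the end the case resembled a heavily substituted biaryl, softened by the five-membered geometry and the small amino group, and the forecaster settled on a figure from that comparison.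

What did the calculation give for the shape? The angle between the two ring planes goes from about 70° in the starting form to 1° at the top of the barrier and to about 70° in the final form. The guess of 78° for the twist at the start was about 8° too wide. And the bond itself? C9-C10 is 1.48 Å in the starting form, 1.50 Å at the top of the barrier and 1.48 Å in the final form. The torsion angle C6-C9-C10-C3 measures 180° at the top of the barrier. The transition state is thus flatter than the somewhat twisted one the forecaster expected. In the starting form the angle C9-C10-C5 is 120°, at the top of the barrier 117°, in the final form 120°. What about the contacts? Where C6 passes C5, the nearest approach is S8···H5 at 2.15 Å. On the edge where C7 faces C3, the closest contact at the top of the barrier is H4···H1 at 1.80 Å.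

How much does the passage cost? Values are gas-phase electronic energy, measured from the starting minimum, except where stated. For this passage you get a barrier of 16.9 kcal/mol in electronic energy and 18.9 kcal/mol as the free energy of activation at 298 K (low modes treated after Grimme). The barrier comes from one initial conformer. The guess for the barrier in electronic energy, 15.0 kcal/mol, proved 1.9 kcal/mol too low. The potential imitates ωB97M-V/def2-TZVPD. And the far side of the passage? The end lies at 0.3 kcal/mol in electronic energy against the start, which counts as level. The free energy of the step at 298 K comes to 0.4 kcal/mol. Only this passage was computed, not the one that brings C6 past C3.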